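In the step `C[C:7]#[C:1]C.C1CCC([S:6][OH:8])C1>>C/[CH:7]=[C:1](\C)[S@:6](C1CCCC1)=[O:8]`, which bonds are made and broken, and what correction does its reaction energy take?

The step drawn here, read from left to right, is a syn addition of a sulfenic acid to an alkyne over five centres, giving the vinyl sulfoxide.

C7-H8 and C1-S6 are the two new bonds, and O8-H8 is the one that breaks. The left side holds two molecules. The first, `C[C:7]#[C:1]C`, is an alkyne of four carbons: C7 and C1 are the two carbons of the triple bond, and each of them carries a methyl group. The second, `[OH:8][S:6]C1CCCC1`, is the sulfenic acid: S6 bears a cyclopentyl group and the oxygen O8, and O8 bears H8. The right side holds one molecule, the vinyl sulfoxide `C/[CH:7]=[C:1](\C)[S@@:6](=[O:8])C1CCCC1`. The former H8 now stands on C7, and S6 stands on C1. C7-C1 drops to a double bond. At that double bond, C7 carries the former H8 and a methyl group, and C1 carries S6 and a methyl group. The two methyl groups are drawn cis to each other, and H8 and S6 are drawn cis as well. O8 has no hydrogen on the right side, and the sulfur-oxygen link, drawn single in the acid, is drawn double in the sulfoxide. S6 is drawn as a stereocentre with one definite configuration.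

Everything here is at B3LYP-D3(BJ)/def2-SVP in the gas phase, the geometries and harmonic frequencies too; the two reaction energies told here are taken between the separate, relaxed molecules of the two sides, as the product side's energy less the reactant side's; in this class two molecules become one; 298.15 K, every species an ideal gas at 1 atm. This step's reaction energy is -24.9 kcal/mol in electronic energy and -9.5 kcal/mol in free energy: a correction of +15.4 kcal/mol. The entropy term alone comes to +13.5 kcal/mol: the product is one molecule where two moved and turned freely, and that motion is now vibration; the rest of the correction, +1.9 kcal/mol, is zero-point energy and thermal enthalpy. For the 22,021 computed steps of whatever class in which two molecules become one, the largest with 28 non-hydrogen atoms, the middle one of the corrections is +18.1 kcal/mol; four in five stay between +16.1 kcal/mol and +19.7 kcal/mol; where no class is known, add 18.1 kcal/mol to the electronic reaction energy and keep a margin of 2.0 kcal/mol. The margin is too narrow for some kinds of joining, though, whose correction is only about 15 kcal/mol. In this class by itself 289 steps are counted: a median correction of +15.2 kcal/mol, with four in five from +14.0 kcal/mol to +16.5 kcal/mol; the step told here stands inside that range. Knowing the class sharpens the estimate: add 15.2 kcal/mol to the electronic reaction energy of a further step to reach the one in free energy, margin 1.3 kcal/mol, that range's farthest reach from its median; the margins told here describe the correction's spread, not the reaction energy's accuracy. For this step the count of molecules alone leads to -6.8 kcal/mol, the calculation to -9.5 kcal/mol: a gap of 2.7 kcal/mol, outside the count's margin of 2.0 kcal/mol. With the class's median instead, -24.9 kcal/mol plus 15.2 kcal/mol makes -9.7 kcal/mol, 0.2 kcal/mol away from the computed -9.5 kcal/mol, inside the class's margin of 1.3 kcal/mol; the nearer estimate is the class's.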